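Both paths start from the same two molecules, `[CH:6]#[N+:5][S-:7]` and `C[C:8](C)=[CH:9]c1ccccc1F`. One is a three-atom chain: C6 carries one hydrogen and a triple bond to N5, N5 bears a formal positive charge, and S7 at the other end bears a formal negative charge. The other is an alkene: C8 carries two methyl groups, C9 carries one hydrogen and a fluorophenyl group, and a double bond joins C8 and C9. On either path the two ends of the chain, C6 and S7, add across that double bond, and N5 stays between them. C8-C9 drops to a single bond, and C6-N5, drawn triple in the chain, is drawn double in the product. Each product holds a five-membered ring with one sulfur, one nitrogen and three carbons. Each path is one reaction step.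

The fork lies in the pairing of the ends. The chain has two different ends and the alkene has two different carbons, so two orientations are open. With the methyl-bearing carbon at sulfur, the reaction runs `[CH:6]#[N+:5][S-:7].C[C:8](C)=[CH:9]c1ccccc1F>>C[C:8]1(C)[S:7][N:5]=[CH:6][C@H:9]1c1ccccc1F`: C6-C9 forms and S7-C8 forms, and the product is `CC1(C)SN=C[C@H]1c1ccccc1F`. With the methyl-bearing carbon at carbon, it runs `[CH:6]#[N+:5][S-:7].C[C:8](C)=[CH:9]c1ccccc1F>>C[C:8]1(C)[CH:6]=[N:5][S:7][C@@H:9]1c1ccccc1F`: C6-C8 forms and S7-C9 forms, and the product is `CC1(C)C=NS[C@@H]1c1ccccc1F`. The second ring has the fluorophenyl group on the carbon beside sulfur, and the first has the two methyl groups there.

Throughout, the bond orders are of Wiberg's kind, in the IAO basis and the charges are IAO charges, at B3LYP-D3(BJ)/def2-SVP. How far has each new bond come at each transition state? How high is each barrier? Which charges do the reacting atoms carry at the two transition states, and how do the two products compare in energy?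

Take the methyl-bearing carbon at sulfur path to its transition state. There, C6-C9 has covered 30% of the way to its product bond order at the transition state of the methyl-bearing carbon at sulfur path, and S7-C8 has covered 23% of the way to its product bond order. The methyl-bearing carbon at carbon path pairs the atoms the other way round, and its bonds in question are C6-C8 and S7-C9. Here, C6-C8 has covered 30% of the way to its product bond order at the transition state of the methyl-bearing carbon at carbon path, and S7-C9 has covered 20% of the way to its product bond order. As for the position of the saddle point along the path, the transition state is early in both paths.

Now the energies enter. For all of them, unless something else is named, an energy here is an electronic energy at ωB97M-V/def2-TZVP on geometries from B3LYP-D3(BJ)/def2-SVP in the gas phase, and a barrier is counted from the separated molecules. The calculation finds that going from the methyl-bearing carbon at sulfur path to the methyl-bearing carbon at carbon path raises the barrier in electronic energy above the separated molecules at ωB97M-V/def2-TZVP//B3LYP-D3(BJ)/def2-SVP in the gas phase by 2.1 kcal/mol, from 9.9 kcal/mol to 12.0 kcal/mol. Set side by side, the methyl-bearing carbon at sulfur path is favoured over the methyl-bearing carbon at carbon path, of the paths computed.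

What sets the two transition states apart? Start with S7, the atom with the formal negative charge in the chain. In the calculation, the charge on S7 at the transition state of the methyl-bearing carbon at carbon path, 0.00 e, is more positive than that at the transition state of the methyl-bearing carbon at sulfur path, -0.04 e. At the other end of the chain, the two transition states carry a charge of -0.04 e on C6 at the transition state of the methyl-bearing carbon at sulfur path and a charge of -0.06 e on C6 at the transition state of the methyl-bearing carbon at carbon path. Then the alkene carbons. C9, with its fluorophenyl group, shows a charge of -0.18 e on C9 at the transition state of the methyl-bearing carbon at sulfur path and a charge of -0.13 e on C9 at the transition state of the methyl-bearing carbon at carbon path. C8, with its two methyl groups, shows a charge of 0.07 e on C8 at the transition state of the methyl-bearing carbon at sulfur path and a charge of 0.02 e on C8 at the transition state of the methyl-bearing carbon at carbon path.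

What of the two ring products? The reaction energy in electronic energy between the separate, relaxed molecules of the two sides at ωB97M-V/def2-TZVP//B3LYP-D3(BJ)/def2-SVP in the gas phase on the methyl-bearing carbon at sulfur path, -52.3 kcal/mol, and that on the methyl-bearing carbon at carbon path, -51.8 kcal/mol, are about the same. The two barriers can also be read from the energies of the geometry optimisation itself: the barrier in electronic energy above the separated molecules at B3LYP-D3(BJ)/def2-SVP in the gas phase on the methyl-bearing carbon at carbon path, 6.1 kcal/mol, is higher than that on the methyl-bearing carbon at sulfur path, 5.0 kcal/mol.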